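The molecule as drawn is an alkoxyamine whose nitrogen carries a methoxy group and a butan-two-yl group; in the product the methoxy group sits on the stereocentre carbon and the nitrogen bears an ethyl group. The whole step is `C[O:6][NH:4][C@@H:8](C)[CH2:7]C>>C[O:6][C@@H:8](C)[NH:4][CH2:7]C`. Two bonds form, C7-N4 and C8-O6, and two bonds break, C8-C7 and N4-O6, with the reacting atoms in a ring of four atoms at the transition state.

The Wiberg bond orders (IAO basis, at B3LYP-D3(BJ)/def2-SVP) of the bonds that change, each at the reactant end of the path, at the transition state and at the product end: C7-N4 0.01, 0.34, 1.01; C8-O6 0.02, 0.22, 0.95; C8-C7 0.99, 0.34, 0.00; N4-O6 0.96, 0.32, 0.05.

N4-O6 is the link between the amine nitrogen and the methoxy oxygen, and C8-O6 joins that same oxygen to the carbon that bears the methyl branch. Along the computed path, at the transition state N4-O6, which breaks, has gone through 71% of its change in bond order, the most among the bonds that form or break, and C8-O6, which forms, through 21%, the least.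

In e, and once more in the order reactant end of the path, transition state, product end, the labelled atoms bear these IAO charges, at B3LYP-D3(BJ)/def2-SVP: C7 -0.22, -0.24, -0.12; C8 0.02, 0.18, 0.21; O6 -0.33, -0.58, -0.39; N4 -0.25, -0.26, -0.41.

O6 is the oxygen of the methoxy group, with its methyl carbon on one side and N4 on the other in the reactant. For this atom the calculation finds that at the transition state O6 is more negative than at the reactant end of the path, by 0.25 e, and than at the product end, by 0.19 e.

C8 is the stereocentre, bonded in the reactant to N4, to a methyl group and to the methylene carbon C7 of the ethyl group. In the computed charges, on the way to the transition state C8 has become more positive by 0.16 e: the largest such shift among the labelled atoms.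

Signs left aside, there is more charge on the labelled atoms at the transition state than at the reactant end of the path or at the product end.

Reactant end of the path, transition state, product end: in that order, the sum of the Wiberg orders of the changing bonds that end at one atom: O6 (C8-O6 and N4-O6): 0.98, 0.54, 1.00, the transition state's the lowest of the three; C8 (C8-O6 and C8-C7): 1.01, 0.56, 0.95, the transition state's the lowest of the three.

Of every 100 labelled atoms, in the steps computed for this set as this one was, that have two or more changing bonds and are more negative at the transition state than at either end of the path, the sum of these bonds' orders is lowest at the transition state, by 0.10 or more against both ends, in 95, neither lowest nor highest by that much in 5, and highest in 0; O6 is one of the 95 with the lowest sum at the transition state.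

For the exchange of the methoxy group and the ethyl group across the bond from N4 to C8, the model yields a barrier in electronic energy above the minimum at the reactant end of the path at ωB97M-V/def2-TZVP//B3LYP-D3(BJ)/def2-SVP in the gas phase that comes to 90.0 kcal/mol.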